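Consider the rearrangement `C=[N:5][C:7](C)(C)[CH2:8][O:6]C>>C=[N:5][CH2:8][C:7](C)(C)[O:6]C`, in which an imine nitrogen and a methoxy oxygen trade places on two neighbouring saturated carbons. How high is the barrier of this step, and what is its reaction energy? What follows is electronic energy at ωB97M-V/def2-TZVP on geometries from B3LYP-D3(BJ)/def2-SVP in the gas phase wherever nothing else is named, with each barrier counted from the minimum at the reactant end of the path.

The drawn structures settle the bookkeeping. N5 is bonded to C7, the carbon that bears two methyl groups, and O6 is bonded to the methylene carbon C8. In the product each heteroatom sits on the other carbon. Hence C8-N5 forms, C7-O6 forms, C8-O6 breaks and C7-N5 breaks, and the reacting atoms N5, C7, C8 and O6 make a ring of four atoms at the transition state. Nothing is expelled and no ring appears in the product.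

What would one expect from the structures alone? The forecaster reasoned that both migrating atoms must bridge the two carbons at once, each with two weak partial bonds. It thought that the lone pairs on nitrogen and oxygen would give little help. The forecaster judged the two sides to be close in energy, so the barrier was expected to be the intrinsic cost of the four-centre exchange. For the geometry, the forecaster pictured nitrogen as an almost symmetric bridge. It reasoned that the breaking bond to the tertiary carbon should be somewhat the longer of the two carbon-nitrogen contacts.

For the climb, the calculation gives a barrier in electronic energy above the minimum at the reactant end of the path at ωB97M-V/def2-TZVP//B3LYP-D3(BJ)/def2-SVP in the gas phase that comes to 98.4 kcal/mol. The blind forecast of 62.0 kcal/mol for the barrier in electronic energy above the minimum at the reactant end of the path at ωB97M-V/def2-TZVP//B3LYP-D3(BJ)/def2-SVP in the gas phase was 36.4 kcal/mol too low. The two ends of the path are separated by a reaction energy of -0.6 kcal/mol in electronic energy between the minima at the two ends of the path at ωB97M-V/def2-TZVP//B3LYP-D3(BJ)/def2-SVP in the gas phase.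

The next question is where nitrogen stands at the saddle point. The optimised structure has lengths of 2.10 Å for C8-N5 and 2.09 Å for C7-O6 and 1.90 Å for C8-O6 and 2.28 Å for C7-N5 at the transition state. On the forming contact, the forecast of 2.05 Å for C8-N5 was 0.05 Å too short, which counts as a hit. The forecast of 2.10 Å for C7-N5 was 0.18 Å too short.

How far has each bond changed there? As a convention, bond orders are Wiberg bond orders in the IAO basis and charges are IAO charges, at B3LYP-D3(BJ)/def2-SVP. On the nitrogen side, C7-N5 is further along than C8-N5 at the transition state, and on the oxygen side, at the transition state, C7-O6 is less advanced than C8-O6. Over the whole ring, on average the four forming and breaking bonds stand at 49% of their change in bond order at the transition state, and the path has a single stage.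

Answer: a barrier of 98.4 kcal/mol in electronic energy above the minimum at the reactant end of the path at ωB97M-V/def2-TZVP//B3LYP-D3(BJ)/def2-SVP in the gas phase; a reaction energy of -0.6 kcal/mol in electronic energy between the minima at the two ends of the path at ωB97M-V/def2-TZVP//B3LYP-D3(BJ)/def2-SVP in the gas phase.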